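The forecaster's first thought on seeing `COC(=O)[C:7]#[N+:2][N-:4]C.FC(F)(F)OC[C:9]#[CH:1]>>COC(=O)[c:7]1[n:2][n:4](C)[c:9](COC(F)(F)F)[cH:1]1` concerned the ester group. It reasoned that this group would withdraw electron density and make C7 the electrophilic end. As drawn, from left to right, this step is a 1,3-dipolar cycloaddition of a nitrile imine to an alkyne. Partner A is `C[N-:4][N+:2]#[C:7]C(=O)OC`, which bears N2, N4 and C7, and partner B is `[CH:1]#[C:9]COC(F)(F)F`, which bears C1 and C9. In partner A, C7 carries the ester group, N4 carries a methyl group, and N2 stands between them. In partner B, C1 is the terminal alkyne carbon with its hydrogen, and C9 carries a methylene group linked through oxygen to a trifluoromethyl group. Two bonds form, C7-C1 and N4-C9. The product holds a five-membered ring.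

The forecaster reasoned that N4 would be the nucleophilic end of partner A. It judged that C1 should be the open and polarizable site of partner B. The forecaster expected C7 and C1 to be the better-matched pair. It guessed a figure for C7-C1 at the transition state and expected this distance to be the shorter of the two. N4-C9 should stay the longer contact, since the methyl group on N4 and the substituted methylene on C9 would approach each other. The forecaster guessed a figure for that distance too. It reasoned that closing the ring would release a great deal of energy. The forecaster concluded that the transition state should look like the complex of the reactants and should therefore be early. For the height of the barrier, the forecaster assumed that partner A would be a reactive dipole. It argued that the ester group should lower the accepting orbital on that partner. The forecaster inferred a figure for the barrier from these two points.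

The optimised structure of the transition state comes first, and it has C7-C1 at 2.26 Å at the transition state. The forecast of 2.25 Å for C7-C1 was 0.01 Å too short, which counts as a hit. The other new contact appears as N4-C9 at 2.56 Å. The forecast of 2.45 Å for N4-C9 was 0.11 Å too short, which counts as a hit. The finished ring has C7-C1 at 1.42 Å at the product end of the path and N4-C9 at 1.37 Å.

How far have these bonds come? Bond orders are Wiberg bond orders in the IAO basis and charges are IAO charges, at B3LYP-D3(BJ)/def2-SVP. The computed structure carries C7-C1 with a bond order of 0.23 at the transition state and N4-C9 with a bond order of 0.13. The triple bonds drawn in the two partners appear as C7-N2 with a bond order of 1.99 and C1-C9 with a bond order of 2.65. C7-C1 stands at 17% of its change in bond order, and N4-C9 stands at 11% of its change in bond order. The two forming bonds have made 14% of their change in bond order on average, and the structure has a synchronicity of 0.77 at the transition state. The blind forecast that the transition state would be early holds: the transition state is early. The path runs in one stage, and along the path N4-C9 lags behind C7-C1.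

The energies remain. Unless the sentence names something else, read every energy as electronic energy at M06-2X/def2-TZVP on geometries from B3LYP-D3(BJ)/def2-SVP in the gas phase and every barrier as measured from the complex of the two partners. Partner A has the HOMO of partner A at -6.5 eV at B3LYP-D3(BJ)/def2-SVP and the LUMO of partner A at -1.3 eV at B3LYP-D3(BJ)/def2-SVP. Partner B has the HOMO of partner B at -8.0 eV at B3LYP-D3(BJ)/def2-SVP and the LUMO of partner B at 0.0 eV at B3LYP-D3(BJ)/def2-SVP. Across the two partners, the gap from the HOMO of partner A to the LUMO of partner B at B3LYP-D3(BJ)/def2-SVP, 6.6 eV, and the gap from the HOMO of partner B to the LUMO of partner A at B3LYP-D3(BJ)/def2-SVP, 6.7 eV, are about the same. The cost of reshaping them comes next: the electronic distortion energy of partner B at B3LYP-D3(BJ)/def2-SVP in the gas phase, 3.2 kcal/mol, is smaller than that of partner A, 10.1 kcal/mol. Against that cost stands an electronic interaction energy of -12.7 kcal/mol between the two distorted partners at the transition state at B3LYP-D3(BJ)/def2-SVP in the gas phase. The step as a whole comes to a reaction energy that comes to -109.2 kcal/mol between the minima at the two ends of the path, in electronic energy at M06-2X/def2-TZVP//B3LYP-D3(BJ)/def2-SVP in the gas phase. The climb itself comes out as a barrier that comes to 11.4 kcal/mol above the complex of the two partners, in electronic energy at M06-2X/def2-TZVP//B3LYP-D3(BJ)/def2-SVP in the gas phase. The blind forecast of 14.0 kcal/mol for the barrier in electronic energy above the complex of the two partners at M06-2X/def2-TZVP//B3LYP-D3(BJ)/def2-SVP in the gas phase was 2.6 kcal/mol too high.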